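`CS[C:3]1=[CH:2][C@H:10]2[CH:11]=[CH:1][C@:9]1(C)[O:7][C:5]2=O`

A methylthio group sits on C3 and a methyl group on the adjacent C9, which also carries O7, in `CS[C:3]1=[CH:2][C@H:10]2[CH:11]=[CH:1][C@:9]1(C)[O:7][C:5]2=O>>CS[c:3]1[c:9](C)[cH:1][cH:11][cH:10][cH:2]1.O=[C:5]=[O:7]`. C10 carries one hydrogen and the carbonyl carbon C5.

As drawn, from left to right, this step is a retro-Diels-Alder loss of carbon dioxide from the bicyclic adduct of a 2-pyrone and an alkyne.

What does the reactant look like? The six carbons C9, C3, C2, C10, C11 and C1 form a ring with two double bonds, one between C3 and C2 and one between C11 and C1. C9 and C10 are the bridgeheads of the bicycle, linked across this ring by a chain of two atoms, O7 and C5. C5 also bears the carbonyl oxygen.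

What stands on the product side? There are two molecules. One is a benzene ring built from the same six carbons, with the methylthio group and the methyl group on neighbouring ring atoms. The other is carbon dioxide, made up of C5, O7 and the carbonyl oxygen.

Which bonds are gone? C10-C5 breaks and C9-O7 breaks, one at each end of the chain.

Which bonds are new? No new bond joins two atoms that were unconnected in the reactant. O7-C5 rises to a double bond.

Both levels are run on one set of geometries, from B3LYP-D3(BJ)/def2-SVP; electronic energies in the gas phase are used throughout; by reaction energy is meant the difference between the separate, relaxed molecules of the two sides.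

At B3LYP-D3(BJ)/def2-SVP this step's reaction energy is -44.6 kcal/mol; at B3LYP-D3(BJ)/def2-TZVP it is -49.3 kcal/mol: the reaction energy shifts by -4.7 kcal/mol.

For this class (367 counted steps), shifts run from -6.1 kcal/mol to -4.8 kcal/mol in eight cases of ten, with a median of -5.2 kcal/mol; this step, one of those counted, lies over that span.

Given a further step of the class, its reaction energy at B3LYP-D3(BJ)/def2-SVP less 5.2 kcal/mol stands for the one at B3LYP-D3(BJ)/def2-TZVP, usually to within 0.9 kcal/mol (how far the span above reaches from its median); such a margin covers the move from one level to the other and says nothing of the error left at the second.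

For this step the rule yields -44.6 kcal/mol less 5.2 kcal/mol, that is -49.8 kcal/mol; the value computed at B3LYP-D3(BJ)/def2-TZVP is -49.3 kcal/mol, 0.5 kcal/mol away, inside the margin; since the margin is the span's longer side, a step beyond the end nearer the median can still lie inside it.

How often such an estimate holds was counted on some computed cases of the class; for further cases it may hold less often.

On the same geometries the more reliable ωB97M-V/def2-TZVP gives this step a reaction energy of -39.9 kcal/mol.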